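A: Start with `[CH2:4]=[CH:5][CH2:7][O:1][c:9]1[cH:10][cH:2][cH:12][c:3](C(C)=O)[cH:13]1` as drawn. O1 links the ring carbon C9 to the allyl chain, which runs C7, C5, C4, with a terminal double bond between C5 and C4. C10 and C13 are the two ring positions next to C9. The acetyl group sits on C3, which is bonded to C13.

B: And the product?

A: `[CH2:7]=[CH:5][CH2:4][C@@H:10]1[CH:2]=[CH:12][C:3](C(C)=O)=[CH:13][C:9]1=[O:1]`. C10-C4 forms and O1-C7 breaks. C9-O1 rises to a double bond, C7-C5 rises to a double bond, and C5-C4 drops to a single bond. C10 ends up bearing one hydrogen and the allyl group.

B: What ring do the reacting atoms close at the saddle point?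

A: O1, C7, C5, C4, C10 and C9 form a six-membered ring, and its shape is a chair. The remaining labelled atoms lie outside that ring.

B: How high is the barrier, and what does that word stand for?

A: A convention has to be fixed: unless something else is named, an energy here is an electronic energy at ωB97M-V/def2-TZVP on geometries from B3LYP-D3(BJ)/def2-SVP in the gas phase, and a barrier is counted from the reactant at its lowest located minimum. On that footing the step shows a 41.2 kcal/mol barrier in electronic energy above the reactant at its lowest located minimum at ωB97M-V/def2-TZVP//B3LYP-D3(BJ)/def2-SVP in the gas phase.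

B: That is the bare electronic number. What does each thermal term do to it?

A: Zero-point energy is the vibrational energy that a molecule keeps even in its lowest vibrational state. In this system, going from electronic energy to electronic energy with zero-point energy at B3LYP-D3(BJ)/def2-SVP in the gas phase lowers the barrier, counted from the reactant at its lowest located minimum, by 1.5 kcal/mol. The result is a 39.7 kcal/mol barrier in electronic energy with zero-point energy above the reactant at its lowest located minimum at ωB97M-V/def2-TZVP//B3LYP-D3(BJ)/def2-SVP in the gas phase.

B: And the enthalpy?

A: Here going from electronic energy to enthalpy at B3LYP-D3(BJ)/def2-SVP in the gas phase lowers the barrier, counted from the reactant at its lowest located minimum, by 1.8 kcal/mol. The saddle point then stands as a 39.4 kcal/mol barrier in enthalpy above the reactant at its lowest located minimum at ωB97M-V/def2-TZVP//B3LYP-D3(BJ)/def2-SVP in the gas phase.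

B: Then the free energy.

A: The calculation finds a 40.7 kcal/mol barrier in free energy (harmonic, 1 atm) above the reactant at its lowest located minimum at ωB97M-V/def2-TZVP//B3LYP-D3(BJ)/def2-SVP in the gas phase.

B: Does the handling of the low modes matter?

A: With that treatment one obtains a 40.3 kcal/mol barrier in free energy (low modes after Grimme, 1 atm) above the reactant at its lowest located minimum at ωB97M-V/def2-TZVP//B3LYP-D3(BJ)/def2-SVP in the gas phase.

B: And the standard state?

A: For the other standard state the harmonic value is a 40.7 kcal/mol barrier in free energy (harmonic, 1 M) above the reactant at its lowest located minimum at ωB97M-V/def2-TZVP//B3LYP-D3(BJ)/def2-SVP in the gas phase.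

B: Now keep the geometries and change the level. What comes out?

A: Side by side, on the geometries optimised at B3LYP-D3(BJ)/def2-SVP, the saddle point's and those of the minima on both sides, the barrier in electronic energy above the reactant at its lowest located minimum in the gas phase comes to 35.5 kcal/mol at B3LYP-D3(BJ)/def2-SVP, 36.5 kcal/mol at B3LYP/6-31G(d), 42.5 kcal/mol at M06-2X/6-31G(d), 38.7 kcal/mol at PBE0-D3(BJ)/def2-SVP and 41.2 kcal/mol at ωB97M-V/def2-TZVP.

B: How do these stand against the level of the geometry itself?

A: To begin, in electronic energy in the gas phase, the change from B3LYP-D3(BJ)/def2-SVP to B3LYP/6-31G(d)//B3LYP-D3(BJ)/def2-SVP moves the barrier, counted from the reactant at its lowest located minimum, by 1.0 kcal/mol, which counts as about the same. Next, in electronic energy in the gas phase, the change from B3LYP-D3(BJ)/def2-SVP to PBE0-D3(BJ)/def2-SVP//B3LYP-D3(BJ)/def2-SVP raises the barrier, counted from the reactant at its lowest located minimum, by 3.1 kcal/mol. Finally, in electronic energy in the gas phase, the change from B3LYP-D3(BJ)/def2-SVP to M06-2X/6-31G(d)//B3LYP-D3(BJ)/def2-SVP raises the barrier, counted from the reactant at its lowest located minimum, by 7.0 kcal/mol.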